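Which groups sit on or next to the reacting atoms in `C[C:2]1=[C:5](c2ccccc2F)[CH2:4][CH:11]=[CH:3][CH2:1]1>>C[c:2]1[c:5](-c2ccccc2F)[cH:4][cH:11][cH:3][cH:1]1.[H][H]`?

As drawn, from left to right, this step is a loss of dihydrogen from a cyclohexa-1,4-diene to an arene.

The reactant `C[C:2]1=[C:5](c2ccccc2F)[CH2:4][CH:11]=[CH:3][CH2:1]1` is a six-membered ring with two methylene carbons, C4 and C1, opposite each other. C5, the ring neighbour of C4, bears a fluorophenyl group, with the fluorine on the carbon next to the point of attachment. C2, the ring neighbour of C1, bears a methyl group. C3 and C11 carry one hydrogen each.

Which bonds break, and which one forms? One hydrogen leaves each methylene carbon: H4-C4 breaks and C1-H1 breaks. H4-H1 forms, and this new bond makes the product `[H][H]`.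

What becomes of the ring? The other product, `C[c:2]1[cH:1][cH:3][cH:11][cH:4][c:5]1-c1ccccc1F`, has an arene ring, with one hydrogen left on each of C4 and C1. C4-C5, C4-C11, C2-C1 and C1-C3 are drawn single in the reactant and gain double-bond character. C5-C2 and C3-C11 are the two drawn double bonds of the reactant and become arene ring bonds.

Nothing was optimised in a solvent model: the gas-phase geometries are kept, and the energy in such a model is computed on them as they are; every barrier here is an electronic energy at B3LYP-D3(BJ)/def2-SVP; a barrier is counted from the reactant at its lowest located minimum.

This step has a barrier of 45.7 kcal/mol in the gas phase and one of 45.4 kcal/mol in a conductor-like polarizable continuum model of toluene: a change of -0.3 kcal/mol.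

In the class as counted, 117 steps, this change of medium moves the barrier by -0.2 kcal/mol in the median; -0.3 kcal/mol to -0.1 kcal/mol covers eight of ten steps; this step is one of the counted; it lies at the lower edge of that span.

For a further step that belongs to this class, take 0.2 kcal/mol off its barrier in the gas phase to estimate the one in the conductor-like model of toluene, the margin being 0.1 kcal/mol, the farthest that the span runs from its median; the margin tells how well the one medium's barrier can stand in for the other's, nothing on the continuum model's accuracy.

This step's barrier by the rule is 45.7 kcal/mol less 0.2 kcal/mol, which is 45.5 kcal/mol; computed in the conductor-like model of toluene, the barrier is 45.4 kcal/mol, and that leaves 0.1 kcal/mol, inside the margin; without the 0.2 kcal/mol of the rule the gap is 0.3 kcal/mol.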